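The bonds to be made and broken stand in one drawn step, `Clc1ccccc1/[CH:7]=[CH:6]/[CH2:8][B:1](Cl)Cl>>Clc1ccccc1[C@H:7]([B:1](Cl)Cl)[CH:6]=[CH2:8]`: B1-C7 forms and B1-C8 breaks, and the boron passes from C8 to C7 at the far end of a three-carbon chain. In the same step C6-C7 drops to a single bond and C8-C6 rises to a double bond. One molecule takes part, uncharged as drawn. In the reactant, the three-coordinate boron B1 bears two chlorine atoms and the methylene carbon C8. C8 carries two hydrogens and is joined to C6. C6 and C7 each carry one hydrogen and share the reactant's double bond, drawn trans, with C8 on C6 and a benzene ring on C7. That ring has a chlorine atom on the carbon next to the one bonded to C7. In the product, C7 bears B1, one hydrogen and the chlorinated ring, and it is a stereocentre with the configuration drawn; C8 is the methylene end of the new double bond to C6.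

This reaction's class has a card (a summary in numbers, counted over reactions of one class), which rests on 32 reactions of our own computing; each is, as drawn, a 1,3-borotropic shift of an allylboron compound; all of them start from an allyldichloroborane with an (E) group on the far end carbon of the allyl part. All energies here are electronic, at ωB97M-V/def2-TZVP//B3LYP-D3(BJ)/def2-SVP in the gas phase, and a barrier is measured from the minimum at the reactant end of the path. The card's median barrier is 22.5 kcal/mol, and eight of ten of its barriers lie between 21.0 kcal/mol and 25.6 kcal/mol. With each member left out in turn, the median of the others misses its barrier by 1.3 kcal/mol on the mean and comes within two kcal/mol for 84% of them. Estimated from the other members alone, this reaction's barrier is 22.5 kcal/mol. 22.7 kcal/mol is the barrier from this reaction's own calculation. The range of eight in ten of the card's barriers has this one inside it. Estimate and calculation lie 0.2 kcal/mol apart, the estimate too low; on the mean the card errs by 1.3 kcal/mol, so this miss is the smaller. At the saddle point, the card has B1-C7 between 1.73 Å and 1.77 Å in eight of ten reactions and estimates 1.75 Å; calculated: 1.76 Å; the card has B1-C8 between 1.85 Å and 1.92 Å in eight of ten reactions and estimates 1.89 Å; calculated: 1.89 Å.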